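What can be read off the drawing before any number is asked for? The reactant `C[CH:1](C)[N@@H+:6]([O-:3])[C:4](N)=O` has a nitrogen, N6, with four neighbours: a hydrogen, the oxide oxygen O3, the carbonyl carbon C4 of a carbamoyl group, and C1, the central carbon of an isopropyl group. N6 is drawn with a positive formal charge and O3 with a negative one. C1 bears two methyl groups and one hydrogen. In the product `C[CH:1](C)[O:3][NH:6][C:4](N)=O` the same isopropyl carbon sits on O3, both formal charges are gone, and N6 keeps its hydrogen, O3 and C4.

Which bonds have to change? C1-N6 breaks and C1-O3 forms. O3 and N6 are bonded to each other on both sides, so the three reacting atoms make a three-membered ring at the saddle point.

What would one say about that ring from the structures alone? The forecaster reasoned that C1 must turn its bonding lobe from nitrogen toward oxygen while bridging both. It expected a saddle point with cation-like character on C1 and with both contacts long. The forecaster thought that a secondary carbon with two methyl groups would tolerate such positive charge. It reasoned that the carbamoyl group draws electron density from N6, which should favour rupture of the bond from carbon to nitrogen. The forecaster concluded that the breaking bond would be further along than the forming one. It judged the shift demanding and expected the barrier to lie at the upper end for shifts of this kind.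

How long are the two contacts at the saddle point? The calculation gives lengths of 2.02 Å for C1-N6 and 2.13 Å for C1-O3 at the transition state. On the breaking bond: the forecast of 2.10 Å for C1-N6 came out 0.08 Å too long, which counts as a hit. On the forming bond: the forecast of 2.05 Å for C1-O3 came out 0.08 Å too short, which counts as a hit.

A length alone does not say what share of a bond remains, and for that a definition is needed: the charges are IAO charges and the bond orders are of Wiberg's kind, in the IAO basis, at B3LYP-D3(BJ)/def2-SVP on the data set's geometries. The saddle point then shows C1-N6 with a bond order of 0.34 at the transition state and C1-O3 with a bond order of 0.29. On how far each has come: C1-N6 has made 64% of its change in bond order, and C1-O3 has made 28% of its change in bond order. On the two changing bonds: the blind forecast that C1-N6 would be further along than C1-O3 at the transition state holds: at the transition state, C1-N6 is further along than C1-O3. Where does that place the saddle point between the two sides? The calculation finds that on average the two forming and breaking bonds stand at 46% of their change in bond order at the transition state, and the transition state is central.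

How is the charge spread over the three ring atoms? The calculation gives C1 with a charge of 0.18 e at the transition state, O3 with a charge of -0.63 e and N6 with a charge of -0.15 e. What of the neighbouring bond into the carbamoyl group? It appears as N6-C4 with a bond order of 1.02.

Only now the energies, and a sceptic asks what kind they are; the convention is this: unless something else is named, an energy here is an electronic energy at B3LYP-D3/TZVP in the gas phase, and a barrier is counted from the reactant as the data set optimised it on its own. The saddle point and the energies, at B3LYP-D3/TZVP, come from the RGD1 data set, which assigned the saddle point to this reaction with a trained classifier and reports no path followed from it at a DFT level; ours, on the data set's geometries, are the bond orders and charges, at B3LYP-D3(BJ)/def2-SVP. The data set lists this step in the opposite direction: the side told here as the reactant is the one that it lists as the product, and the barrier told here is counted from the data set's own energies of the saddle point and of that side.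

How high is the climb? The calculation gives a barrier of 53.4 kcal/mol in electronic energy at B3LYP-D3/TZVP in the gas phase (above the reactant as the data set optimised it on its own). On the barrier: the blind forecast of 38.0 kcal/mol for the barrier in electronic energy at B3LYP-D3/TZVP in the gas phase (above the reactant as the data set optimised it on its own) came out 15.4 kcal/mol too low.

How do the two sides compare? The calculation gives a reaction energy of -15.9 kcal/mol in electronic energy at B3LYP-D3/TZVP in the gas phase (between the molecules of the two sides, each as the data set optimised it on its own). And the way back? For the back reaction the calculation gives a reverse barrier of 69.3 kcal/mol in electronic energy at B3LYP-D3/TZVP in the gas phase (above the product as the data set optimised it on its own).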